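A: On seeing `CC[C@H]1CC[N@@+:8]([CH2:9][CH:2]=[CH2:7])([O-:5])[C@@H]1C(=O)N1[C@H](C#N)C[C@@H]2C[C@@H]21>>C1C[N:8]([O:5][CH2:7][CH:2]=[CH2:9])[C@@H]([C@H]1CC)C(N1[C@H]2C[C@H]2C[C@H]1C#N)=O`, the forecaster thought the driving force should be strong.

B: What class of step is this?

A: Read left to right, the step is a [2,3]-sigmatropic shift of an N-allyl amine oxide.

B: What should supply that drive?

A: The forecaster reasoned that charge separation should be removed. It also reasoned that a weak bond at the quaternary nitrogen should be lost. It concluded that the step should be clearly exothermic and the transition state fairly early.

B: Does the absence of any surroundings matter for the barrier?

A: In the gas phase the oxygen of the zwitterionic reactant was thought to be highly nucleophilic. The forecaster argued that this, and the costly charge separation, should ease the barrier.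

B: What of the amide carbonyl on the ring carbon next to nitrogen?

A: The forecaster judged that this acceptor should make nitrogen a better leaving centre, and that it should lower the barrier slightly.

B: Does anything pull the other way?

A: The reactant might gain some stabilisation from electrostatic contact between the oxide oxygen and the polarised amide or cyano region, and that contact would be partly given up. The geometric demand of the cyclic array should cost some energy too.

B: And the two distances at the saddle point?

A: The forecaster expected the forming carbon-oxygen bond to be long. It reasoned that the early step and the easy cleavage should give two similar distances, with the forming bond slightly longer.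

B: Now the calculation. What lies behind its numbers?

A: Energies and coordinates rest on OrbMol v2, a neural network potential. Numbers mean gas-phase electronic energy, measured from the minimum at the start of the path. One initial conformer stands behind the barrier.

B: How high is the climb?

A: The computation returns a 21.8 kcal/mol barrier. The blind guess of 17.0 kcal/mol for the barrier turned out 4.8 kcal/mol too low.

B: And the overall energy change?

A: This step has a -10.6 kcal/mol reaction energy from one end of the path to the other.

B: How far have the bonds changed at the transition state?

A: GFN2-xTB yielded the bond orders, of Wiberg's kind. The saddle point has C7-O5 with a bond order of 0.40 in the transition structure and C9-N8 with a bond order of 0.35. Within the allyl unit it has C2-C9 with a bond order of 1.48 and C7-C2 with a bond order of 1.45.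

B: Then the lengths, with the breaking bond C9-N8.

A: The optimised structures have C9-N8 at 1.52 Å at the reactant end of the path and C9-N8 at 2.03 Å in the transition state. The guess of 2.00 Å for C9-N8 ended up 0.03 Å too short.

B: And the new bond to oxygen?

A: The same set of structures gives C7-O5 measuring 1.43 Å at the end of the path and C7-O5 at 1.98 Å at the saddle. The guess of 2.15 Å for C7-O5 ended up 0.17 Å too long. The potential approximates ωB97M-V/def2-TZVPD. The energy of the saddle point was lowered by three tenths of a kcal/mol, a shift fitted to DFT on steps of this kind.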